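The bonds to be made in `C/[C:8](N)=[CH:5]\C[N:9]=[C:2]=O>>C[C:8]1(N)[C:2](=O)[N:9]2C[CH:5]21` are C8-C2 and C5-N9, and the bonds that each drop to a single bond are C8-C5 and N9-C2. The class of this step gathers steps that start from one molecule, drawn from a public data set and recomputed alike, in each of which, as here, a carbon-carbon bond forms, a carbon-nitrogen bond forms, a carbon-carbon double bond becomes a single bond and a carbon-nitrogen double bond becomes a single bond. In the steps of one class the same bonds change and the same ones share an atom; the members have at most 9 non-hydrogen atoms.

The reactant is one open-chain molecule with no ring and no formal charge. At one end stands the double bond between C8 and C5. C8 bears a methyl group and an amino group, and C5 bears one hydrogen and a methylene group. That methylene group is the only link to the other end of the chain, an isocyanate group, in which N9 is doubly bonded to C2 and C2 is doubly bonded to an oxygen atom. The product is a bicyclic lactam, with a four-membered ring of C8, C2, N9 and C5 and a three-membered ring of C5, N9 and the methylene carbon, the two rings sharing the new bond between C5 and N9. C8 now bears the methyl group, the amino group, C2 and C5. C2 is a carbonyl carbon between C8 and N9. N9 is a neutral ring-fusion nitrogen bound to C2, C5 and the methylene carbon. C5 bears its hydrogen, the methylene carbon, C8 and N9.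

Barriers from the minimum at the reactant end of the path, in electronic energy, in the gas phase, on geometries optimised at B3LYP-D3(BJ)/def2-SVP. 60.7 kcal/mol at M06-2X/def2-TZVP, 57.5 kcal/mol at ωB97M-V/def2-TZVP: this step's barrier moves by -3.2 kcal/mol between the two. The 91 steps of its class computed alike show -1.3 kcal/mol in the median for that change, eight of ten between -2.8 kcal/mol and +0.5 kcal/mol: this step lies under the lower end of that span. The class moves by -1.3 kcal/mol in the median, by less than its allowance; on a single step the median may help or not; for a next step computed alike expect the barrier at ωB97M-V/def2-TZVP within 1.8 kcal/mol of its barrier at M06-2X/def2-TZVP plus the class's median: it held in eight of ten or more of these steps. Taken as it is, this step's barrier at M06-2X/def2-TZVP misses the one at ωB97M-V/def2-TZVP by 3.2 kcal/mol; the sum with the median, 59.4 kcal/mol, is 1.9 kcal/mol off, outside the allowance. The 91 steps counted include this step.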